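`[s:4]1[c:6](nc(-c2c(cc(cc2C)C)C)c1)[NH:3][C:2](=[O:1])/[CH:5]=C/c1ccc(cc1)[N+](=O)[O-]`

C2-N3 is the bond that moves, and that is the first reply to your question about what turns in this molecule. Look at the drawing.

`[s:4]1[c:6](nc(-c2c(cc(cc2C)C)C)c1)[NH:3][C:2](=[O:1])/[CH:5]=C/c1ccc(cc1)[N+](=O)[O-]`

What happens here is a turn around the carbon-nitrogen bond of an N-aryl amide. On the carbonyl side, C2 carries O1 and C5, and C5 is an alkene carbon; the alkene runs on to a benzene ring bearing a nitro group. Coordinates and energies were computed with a neural network potential named OrbMol v2. On the nitrogen side, N3 carries H3 and C6, and C6 belongs to a thiazole ring, bonded there to S4 and to the ring nitrogen. The ring carbon beside that ring nitrogen holds a benzene ring with three methyl groups.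

The drawing leaves several matters open. Which atom faces O1 at each end of the motion? Where do C6 and H3 stand halfway? How far does each one travel? Does the moving bond stretch? Does N3 keep its shape? Do the neighbouring bonds stay still? And what does the trip cost?

Keep O1, C2 and C5 as your fixed frame, and let N3 carry H3 and C6 around. The side of O1 is held by C6 in the starting form and by H3 in the final form. At the top of the barrier C6 and H3 straddle the carbonyl plane and lean toward O1. Two dihedral angles track the journey, each read from O1 through the hinge. In the starting form the dihedral angle O1-C2-N3-H3 is about 170°, at the top of the barrier 70°, in the final form about 5°. The torsion O1-C2-N3-C6 reads -60° at the top of the barrier, against about 0° in the starting form and about -155° in the final form.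

Now take a ruler to the hinge. C2-N3 moves from 1.37 Å in the starting form to 1.45 Å at the top of the barrier and to 1.38 Å in the final form. Next comes the shape at its nitrogen end. In the starting form the angle sum at N3 is 360°, at the top of the barrier about 340°, in the final form 358°. Just one of the two ways over the top was followed.

Turn to the two bonds flanking the hinge, with the alkene arm on one and the thiazole ring on the other. C2-C5 turns as well on the way, and C2-C5 goes from 1.49 Å in the starting form to 1.47 Å at the top of the barrier and to 1.48 Å in the final form. The group joined through C6-N3 turns as well, and the twist about C6-N3 (zero when flat) reads about 40° at the top of the barrier, against about 0° in the starting form and about 0° in the final form.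

That completes the path in shape, and the energies remain. The potential approximates ωB97M-V in def2-TZVPD. Every figure below comes from that single surface. The scale is gas-phase electronic energy, from the first minimum. The turn costs a barrier of 14.6 kcal/mol. The barrier rests on one starting conformer. The second minimum sits 5.7 kcal/mol above the first, and that leaves 8.9 kcal/mol for the reverse step.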